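Bonds to sort out in `Br/[CH:8]=[CH:6]/[CH:7]=[CH2:4].CCC(=O)[C:1](C)=[CH2:3]>>CCC(=O)[C@@:1]1(C)[CH2:4][CH:7]=[CH:6][C@H:8](Br)[CH2:3]1`: two form, C4-C1 and C8-C3. Also, C4-C7 drops to a single bond, C6-C8 drops to a single bond, C1-C3 drops to a single bond, and C7-C6 rises to a double bond.

As drawn, from left to right, this step is a Diels-Alder reaction.

Partner A is `[CH2:4]=[CH:7]/[CH:6]=[CH:8]/Br`, which bears C4, C6, C7 and C8, and partner B is `[CH2:3]=[C:1](C)C(=O)CC`, which bears C1 and C3.

Now the groups. Bromine stands on C8, at one end of the four-carbon chain, and C4 at the other end is a plain methylene. C3 is a methylene end too, and C1 carries a methyl group and the propanoyl group. The drawn product is a six-membered ring holding C1, C3, C4, C6, C7 and C8, with its double bond at C7-C6.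

What stays open: how far has each new bond come at the saddle point, and where does that point lie between the two ends? Which partner gives electrons? How high is the climb, and where does the step end?

A note for the numbers: the bond orders are of Wiberg's kind, in the IAO basis and the charges are IAO charges, at B3LYP-D3(BJ)/def2-SVP.

The optimised saddle point is exo, with the propanoyl carbonyl group s-cis to the reacting double bond beside it, and has 2.44 Å for C4-C1 and 2.11 Å for C8-C3 at the transition state, with a single imaginary frequency of 463i cm-1. Its reacting atoms form a ring of six atoms. In bond order terms the structure shows a C4-C1 bond order of 0.26 at the transition state and a C8-C3 bond order of 0.43. For the progress of each, C4-C1 stands at 27% of its change in bond order, and C8-C3 stands at 42% of its change in bond order. On average the two forming bonds stand at 34% of their change in bond order, and the transition state is early. In partner A's chain the same structure has a C4-C7 bond order of 1.56 at the transition state, a C7-C6 bond order of 1.36 and a C6-C8 bond order of 1.44. Partner B shows a C1-C3 bond order of 1.44. The path has a single stage.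

On the electrons, partner A has given up 0.04 e of charge at the transition state, and partner B has taken up 0.04 e of charge at the transition state. For the frontier orbitals, the gap from the HOMO of partner A to the LUMO of partner B at B3LYP-D3(BJ)/def2-SVP, 5.0 eV, is smaller than the gap from the HOMO of partner B to the LUMO of partner A at B3LYP-D3(BJ)/def2-SVP, 5.5 eV.

For the energies, the setting, unless another is named: free energy (low modes after Grimme, 1 M), ωB97M-V/def2-TZVP//B3LYP-D3(BJ)/def2-SVP, the gas phase, with a barrier measured from the separated molecules. The climb comes out as a barrier of 33.1 kcal/mol at ωB97M-V/def2-TZVP//B3LYP-D3(BJ)/def2-SVP in the gas phase, in free energy (low modes after Grimme, 1 M), above the separated molecules. The step ends with a reaction energy of -28.6 kcal/mol at ωB97M-V/def2-TZVP//B3LYP-D3(BJ)/def2-SVP in the gas phase, in free energy (low modes after Grimme, 1 M), between the separate, relaxed molecules of the two sides.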